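`C[Si](C)(C)C[C:1](=O)[O:8]/[CH:4]=[CH:7]\[CH:2]=[N:3]\C`

A: As drawn, C1 is the carbonyl carbon of an ester, bonded to O8, and O8 starts a chain of O8, C4, C7, C2 and N3 that ends at an imine nitrogen carrying a methyl group. The reaction reads `C[Si](C)(C)C[C:1](=O)[O:8]/[CH:4]=[CH:7]\[CH:2]=[N:3]\C>>C[Si](C)(C)C[C:1](=O)[N:3](C)/[CH:2]=[CH:7]\[CH:4]=[O:8]`.

B: Which bonds change?

A: N3-C1 forms and O8-C1 breaks. Along the chain, C2-C7 rises to a double bond and C4-O8 rises to a double bond, while N3-C2 drops to a single bond and C7-C4 drops to a single bond.

B: And what differs between the two members?

A: The group on C1, and nothing else. One member is `C/N=C/C=C\OC(=O)C[Si](C)(C)C`, with a (trimethylsilyl)methyl group, and the other is `C/N=C/C=C\OC(=O)c1cc(F)cc(F)c1`, with a 3,5-difluorophenyl group. The group stands directly on the atom that gains one bond and loses another.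

B: What would one expect from the structures alone?

A: The forecaster reasoned that the (trimethylsilyl)methyl group would feed electron density into the carbonyl and leave C1 a poor target for N3. It reasoned that the aryl ring would lose some conjugation as C1 pyramidalized. The forecaster argued that the two meta fluorines would pull electron density away and make C1 more electrophilic. The forecaster judged that this pull would outweigh the lost conjugation. The forecaster expected the 3,5-difluorophenyl member to have the lower barrier. The forecaster thought that an intramolecular step dictated by geometry would keep the gap in bounds.

A: Energies now: unless something else is named, an energy here is an electronic energy at ωB97M-V/def2-TZVP on geometries from B3LYP-D3(BJ)/def2-SVP in the gas phase, and a barrier is counted from the reactant at its lowest located minimum. On the ranking of the two members, the blind forecast that the 3,5-difluorophenyl member would have the lower barrier holds: the barrier in electronic energy above the reactant at its lowest located minimum at ωB97M-V/def2-TZVP//B3LYP-D3(BJ)/def2-SVP in the gas phase for the 3,5-difluorophenyl member, 13.1 kcal/mol, is lower than that for the (trimethylsilyl)methyl member, 16.7 kcal/mol. The blind forecast of 2.5 kcal/mol for the gap by which the 3,5-difluorophenyl member would lie below the other, both barriers taken in electronic energy above the reactant at its lowest located minimum at ωB97M-V/def2-TZVP//B3LYP-D3(BJ)/def2-SVP in the gas phase, came out 1.1 kcal/mol too small, which counts as a hit.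

B: Stated plainly, from one member to the other?

A: The barrier in electronic energy above the reactant at its lowest located minimum at ωB97M-V/def2-TZVP//B3LYP-D3(BJ)/def2-SVP in the gas phase of the 3,5-difluorophenyl member lies 3.6 kcal/mol below that of the (trimethylsilyl)methyl member.

B: Now the transition states. How far have the two bonds at C1 come?

A: For the language of progress, by bond order is meant the Wiberg bond order in the IAO basis, at B3LYP-D3(BJ)/def2-SVP. The two members are about the same in the N3-C1 distance and the mean share of their change in bond order that the two forming and breaking bonds have made, all at the transition state.

B: And the carbon-oxygen bond that breaks?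

A: O8-C1 at the transition state of the (trimethylsilyl)methyl member, 1.58 Å, is longer than that bond at the transition state of the 3,5-difluorophenyl member, 1.53 Å.

B: How evenly do the two bonds change?

A: The synchronicity at the transition state of the (trimethylsilyl)methyl member, 0.85, is larger than that at the transition state of the 3,5-difluorophenyl member, 0.78.

B: Where do the saddle points sit on the path?

A: The transition state is early in both members.

B: Where does the step end?

A: The reaction energy in electronic energy between the separate, relaxed molecules of the two sides at ωB97M-V/def2-TZVP//B3LYP-D3(BJ)/def2-SVP in the gas phase for the (trimethylsilyl)methyl member, -3.3 kcal/mol, and that for the 3,5-difluorophenyl member, -3.4 kcal/mol, are about the same.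

B: And the pair of barriers at the level of the geometries?

A: The barrier in electronic energy above the reactant at its lowest located minimum at B3LYP-D3(BJ)/def2-SVP in the gas phase for the (trimethylsilyl)methyl member, 13.7 kcal/mol, is higher than that for the 3,5-difluorophenyl member, 11.7 kcal/mol.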